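The bonds to be made and broken stand between the labelled atoms of `[CH2:3]=[O+:1][O-:5].FC(F)(F)C(F)(F)[CH:4]=[CH2:8]>>FC(F)(F)C(F)(F)[C@@H:4]1[O:5][O:1][CH2:3][CH2:8]1`. Two bonds form, C3-C8 and O5-C4. No bond breaks outright: C3-O1 drops to a single bond, and C8-C4 drops to a single bond, with each pair of atoms still joined in the product. The species on the left, `[CH2:3]=[O+:1][O-:5]`, is an open chain of three heavy atoms. Its methylene carbon C3 is doubly bonded to O1, which carries the formal positive charge, and O1 is singly bonded to the terminal oxygen O5, which carries the formal negative charge. The species on the right, the alkene `[CH2:8]=[CH:4]C(F)(F)C(F)(F)F`, has a methylene end, C8, doubly bonded to C4, and C4 holds the one substituent of the alkene.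

As drawn, from left to right, this step is a 1,3-dipolar cycloaddition of a carbonyl oxide to an alkene.

Each end of the three-atom chain meets one end of the alkene. C3, the methylene end of the carbonyl oxide, joins C8, the methylene end of the alkene. O5, the terminal oxygen, joins C4, the substituted alkene carbon. O1 stands in the middle of the chain and takes no new partner.

The groups at these atoms are few. C3 bears two hydrogens, and so does C8. O1 and O5 bear no substituent at all. C4 bears one hydrogen and a pentafluoroethyl group. The carbon of that group attached to C4 holds two fluorines and a trifluoromethyl group. Fluorine therefore stands on the atom next to C4, and on none of the atoms that change their bonds.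

In the product, `FC(F)(F)C(F)(F)[C@H:4]1[CH2:8][CH2:3][O:1][O:5]1`, the five atoms close a ring that runs C4, O5, O1, C3, C8 and back to C4. The two oxygens remain bonded to each other as a peroxide unit within that ring, and both have lost their formal charges. C3 and C8 are now ring methylene groups, and C4 is a stereocentre that carries the pentafluoroethyl group. The saddle point between the two ends of this path has the exo shape.

A bond's progress is the share made of its change in Wiberg bond order from end to end of the path; the energies, electronic, in the gas phase, at B3LYP-D3(BJ)/def2-SVP, count from the complex of the two partners. This step's barrier is 1.7 kcal/mol and its reaction energy -59.9 kcal/mol. The saddle point in numbers: C3-C8 2.36 Å (bond order 0.24) and O5-C4 2.41 Å (bond order 0.19). At the saddle point the two forming bonds have come 19% of their way on the mean; its class, 66 steps computed alike, has a median of 21%, with eight of ten from 17% to 27%: this step lies inside that span. Of these steps the half with a reaction energy of -52.5 kcal/mol or under has its saddle points at a median of 20%, the other half at 25%: in this class the bonds have come less far at the saddle points of the more downhill steps; this step is of the more downhill half. Beside two other classes computed alike, from the most downhill on, each with its median reaction energy and the median of how far the bonds have come at its saddle points: this step's own class, 66 steps: -52.5 kcal/mol, 21%; 68 steps of the kind a [2+2] cycloaddition of two ketenes to a cyclobutane-1,3-dione: -27.8 kcal/mol, 39%; 47 steps of the kind a [3,3]-sigmatropic shift of an allylic azide (Winstein rearrangement): +3.7 kcal/mol, 53%. Within 6 points of the median of this step's class: there lie eight of ten or more of its steps, and so much a next step of the class has to allow for; less far the more downhill that next step is.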